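What a forecaster could see here was the pair of drawn structures and the bonds that change; no number of the calculation was in view. The step as drawn is `[n:8]1[cH:10][c:5]([cH:1][n:12][c:3]1N1C(CCCC1=O)=O)[O:2][C:4]([CH:11]=[CH2:7])(C)C>>[C:4](C)(C)=[CH:11][CH2:7][C@H:10]1[N:8]=[C:3](N2C(=O)CCCC2=O)[N:12]=[CH:1][C:5]1=[O:2]`.

In the reactant, O2 joins the ring carbon C5 to the tertiary carbon C4, which carries two methyl groups and the vinyl group C11-C7. The six-membered ring holds the nitrogens N8 and N12, with C3 between them, and C3 carries the imide nitrogen of a second six-membered ring. C7-C10 forms and C4-O2 breaks. In the product, O2-C5 is a carbonyl bond, C4-C11 is a double bond, C7-C11 is a single bond, and C10 bears a hydrogen and the side chain through C7.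

The change drawn is a Claisen rearrangement of an allyl aryl ether.

The forecaster reasoned that the main cost would be the ring's loss of its benzene-like character. It reasoned that the two methyl groups on C4 would weaken the carbon-oxygen bond and would stabilise positive charge on the allyl fragment. The forecaster thought that the imide on the electron-poor ring would make O2 a better leaving group. The forecaster judged that this ring would pay a smaller penalty than a benzene ring, and that the weak nucleophilicity of C10 would offset part of that gain. These features were expected to bring the barrier below that of a simple allyl aryl ether.

For the geometry, the forecaster pictured a dissociative transition state with much allyl cation and aryloxide character. It reasoned that a tertiary allylic centre with a good leaving group would stretch C4-O2 strongly. It expected C7-C10 to be long there, and it reasoned that the terminal carbon C7 could approach fairly closely.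

The source of both geometries and energies is a neural network potential, OrbMol v2.

For all that follows, counting starts at the minimum at the start of the path, in gas-phase electronic energy, except where stated.

The computation yields a barrier of 32.6 kcal/mol, and the blind forecast of 30.0 kcal/mol for the barrier was 2.6 kcal/mol too low. For the step as a whole, the computed figure is a 10.8 kcal/mol reaction energy, from the first minimum to the last. The path was traced from one initial conformer.

The geometry of the saddle point comes next. GFN2-xTB gave the Wiberg bond orders.

The two bonds drawn as forming and breaking appear with C7-C10 with a bond order of 0.33 at the saddle point and C4-O2 with a bond order of 0.21. Around C5, the optimised structure shows O2-C5 with a bond order of 1.49, C5-C10 with a bond order of 1.18 and C5-C1 with a bond order of 1.15. Going on through the ring, it shows C10-N8 with a bond order of 1.25 and N8-C3 with a bond order of 1.56. The two ring bonds at N12 carry C3-N12 with a bond order of 1.25 and N12-C1 with a bond order of 1.59. In the allyl fragment, the structure has C11-C4 with a bond order of 1.42 and C7-C11 with a bond order of 1.46.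

The lengths of the two drawn bonds remain. In the reactant, the calculation finds a C4-O2 length of 1.47 Å at the path's start. The saddle point has a C4-O2 distance of 2.21 Å at the saddle, and the guess of 2.40 Å for C4-O2 proved 0.19 Å too long. For the forming bond, the product has C7-C10 measuring 1.56 Å at the path's end. The saddle point shows C7-C10 of length 2.15 Å in the transition state, and the guess of 2.45 Å for C7-C10 came out 0.30 Å too long. The potential approximates ωB97M-V/def2-TZVPD. To match DFT on similar steps, the energy of the saddle point was lowered by three tenths of a kcal/mol.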